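Bonds to make and bonds to reduce, read from `[CH:9]#[N+:2][S-:8].c1coc([C:5]2=[CH:6]CCC2)n1>>c1coc([C@@:5]23CCC[C@@H:6]2[S:8][N:2]=[CH:9]3)n1`: C9-C5 and S8-C6 are the two that form, C9-N2 goes from triple to double, and C5-C6 drops to a single bond. No bond breaks outright.

Now the partners, one at a time. `[CH:9]#[N+:2][S-:8]` is a chain of three heavy atoms: C9 carries the one hydrogen, N2 stands in the middle with a formal plus charge, and S8 stands at the other end with a formal minus charge. The two ends of that chain, C9 and S8, are the atoms that take on new bonds. `[CH:6]1=[C:5](c2ncco2)CCC1` is a cyclopentene whose ring double bond is C5-C6. C5 bears the oxazole ring, attached through the oxazole carbon that stands between the ring oxygen and the ring nitrogen, and C6 bears a hydrogen.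

Which end goes where? As drawn, C9 ends up on C5, the carbon with the oxazole, and S8 ends up on C6, the carbon with the hydrogen.

The product `[CH:9]1=[N:2][S:8][C@H:6]2CCC[C@@:5]12c1ncco1` has a new five-membered ring, closed from three atoms of one partner and two of the other. That ring runs C5, C9, N2, S8, C6 and back to C5, and it shares C5-C6 with the carbocycle. C5 now has four carbon neighbours: the oxazole carbon, C9, C6 and a ring methylene. Both formal charges are gone from the drawn product: N2 is neutral, with its double bond to C9, and S8 has two single bonds. The nitrogen-sulfur link is drawn single on both sides, and the oxazole ring is drawn unchanged.

How high is the barrier to this ring closure?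

Each number in a solvent rests on single points at the gas-phase geometries, in electronic energy at B3LYP-D3(BJ)/def2-SVP, and is set against the gas phase; the barrier is counted from the complex of the two partners; up to 0.5 kcal/mol counts as about the same. The calculation gives the ring closure a barrier of 13.1 kcal/mol in the gas phase. The conductor-like model lowers the barrier by 0.3 kcal/mol in acetonitrile and lowers it by 0.2 kcal/mol in toluene: both count as about the same as in the gas phase. SMD lowers the barrier by 0.4 kcal/mol in acetonitrile and raises it by 0.4 kcal/mol in toluene: both count as about the same as in the gas phase. The two continuum models part most for toluene: SMD gives a barrier 0.6 kcal/mol higher than the conductor-like model. The charges are IAO charges. The labelled atoms as drawn are C9, N2 and S8 of the three-atom chain and C5 and C6 of the cyclopentene ring, where C9-C5 and S8-C6 form, C9-N2 goes from triple to double and C5-C6 drops to a single bond. Signs aside, the labelled atoms bear about as much charge at the transition state as at the reactant end of the path. In every 100 steps computed alike whose labelled atoms bear about as much charge, signs aside, at the transition state, acetonitrile in the conductor-like model lowers the barrier in 46, raises it in 18 and leaves it about the same in 36: this step belongs to the 36 with about the same barrier; in SMD acetonitrile leaves this step's barrier about the same.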